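A: Start with the reactant, `C[C@@]1(CO)C[C@@H:9]2[CH:7]=[N:4][C@@:5]1(C)[N:8]=[N:3]2`. C5 carries a methyl group and is bonded to the imine nitrogen N4 and to N8 of the azo unit. Its fourth neighbour is a quaternary ring carbon bearing a second methyl group and a hydroxymethyl group. C9 carries one hydrogen and is bonded to N3, to the imine carbon C7 and to a ring methylene.

B: So the azo unit bridges C5 and C9. Which bonds must go?

A: C5-N8 breaks and N3-C9 breaks, so N3 and N8 leave as dinitrogen, and N8-N3 becomes its triple bond. In the ring that stays, C5-N4 rises to a double bond, C9-C7 rises to a double bond, and C7-N4 drops to a single bond. The methyl group, the hydroxymethyl group and the ring methylene are carried along as spectators.

B: What would one expect from these structures alone?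

A: The forecaster pictured a concerted extrusion of dinitrogen. It reasoned that the two breaking bonds would not be equivalent. It argued that partial cleavage at C5 should be stabilised by the methyl group and by delocalization toward the imine nitrogen. C9 was thought to be merely a secondary ring carbon. C5-N8 was therefore expected to stretch first, with N3-C9 lagging.

B: Would that lag call for an intermediate?

A: The forecaster expected a single stage with one transition state and no intermediate.

B: And the position of that transition state?

A: The products were expected to lie far below the reactant, so the transition state should come early. The forecaster also thought the substituted C5 would lower the barrier, and it guessed a figure for that barrier.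

B: Then let us walk the path. What counts as an energy and as a bond order here?

A: For the energies, unless something else is named, an energy here is an electronic energy at B3LYP-D3(BJ)/def2-SVP in the gas phase, and a barrier is counted from the minimum at the reactant end of the path. For the bonds, by bond order is meant the Wiberg bond order in the IAO basis, by charge the IAO charge.

B: Look at the two carbon-nitrogen bonds on the climb. Where do the atoms stand?

A: In the calculation, at 25% of the stretch of the path in which the bonds change the electronic energy at B3LYP-D3(BJ)/def2-SVP in the gas phase is 7.4 kcal/mol above the minimum at the reactant end of the path, with C5-N8 at 1.79 Å (bond order 0.59), N3-C9 at 1.83 Å (0.58).

B: Where is the saddle point?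

A: The transition state comes at 27% of the stretch of the path in which the bonds change. The blind forecast that the transition state would be early holds: judged by how far the bond changes have come, the transition state is early.

B: How high is it?

A: The calculation arrives at a barrier in electronic energy above the minimum at the reactant end of the path at B3LYP-D3(BJ)/def2-SVP in the gas phase that comes to 7.4 kcal/mol. Right beside it stands a barrier in electronic energy above the minimum at the reactant end of the path at ωB97M-V/def2-TZVP//B3LYP-D3(BJ)/def2-SVP in the gas phase that comes to 10.3 kcal/mol. On the height, the blind forecast of 28.0 kcal/mol for the barrier in electronic energy above the minimum at the reactant end of the path at B3LYP-D3(BJ)/def2-SVP in the gas phase lies 20.6 kcal/mol over the calculated value.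

B: Now stay with the same two bonds on the way to the products.

A: On the product side of the saddle, at 76% of the stretch of the path in which the bonds change the electronic energy at B3LYP-D3(BJ)/def2-SVP in the gas phase is 12.7 kcal/mol below the minimum at the reactant end of the path, with C5-N8 at 2.27 Å (bond order 0.11), N3-C9 at 2.35 Å (0.10).

B: Do the two bonds go one after the other? Compare where each of them reaches its midpoint.

A: C5-N8 is half changed at 35% of the stretch of the path in which the bonds change, and N3-C9 is half changed at 33% of that stretch. At the transition state, N3-C9 and C5-N8 are about equally far along. As for the sequence, the blind forecast that C5-N8 would change before N3-C9 along the path does not hold: along the path N3-C9 and C5-N8 change together.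

B: And the shape of the whole path?

A: The forecast that the path would run in one stage holds: along the path the bonds change in one stage.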